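Which groups sit on or next to the reacting atoms can be read off the reaction as drawn: `C[Si](C)(C)C[C:3]1=[CH:2][C@H:6](C)[N:9]=[N:1][CH2:8]1>>C[Si](C)(C)C[C:3](/[CH:2]=[CH:6]\C)=[CH2:8].[N:1]#[N:9]`.

The step drawn here, read from left to right, is a retro-Diels-Alder loss of dinitrogen from a 3,6-dihydropyridazine to a diene.

What is the reactant? It is a six-membered ring of four carbons and two nitrogens, with a double bond between N1 and N9 and another between C2 and C3.

What stands on the carbons bound to nitrogen? C6 bears a methyl group and one hydrogen and is a stereocentre, and C8 carries two hydrogens. Next to them, C3 carries a trimethylsilylmethyl group and C2 one hydrogen.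

Which bonds are lost? C6-N9 breaks and C8-N1 breaks. N1-N9 rises to a triple bond, and N1 and N9 leave as dinitrogen.

What do the four ring carbons become? C2-C3 drops to a single bond. C3-C8 rises to a double bond, which gives the diene a methylene end at C8. C6-C2 rises to a double bond, drawn cis: C3 and the methyl group on C6 stand on the same side of it.

The structures are the gas-phase ones throughout, and a solvent model is laid on them in single-point calculations; one level serves throughout, B3LYP-D3(BJ)/def2-SVP, and the energies are electronic; barriers are heights above the reactant at its lowest located minimum.

This step's barrier is 14.5 kcal/mol in the gas phase and 15.6 kcal/mol in a conductor-like polarizable continuum model of toluene: the change of medium shifts the barrier by +1.1 kcal/mol.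

In the class as counted, 345 steps, the median of the shifts is +1.0 kcal/mol, and +0.5 kcal/mol to +1.2 kcal/mol is the span of eight in ten; this step belongs to those counted and lies within that span.

When a further step of the class is taken up, the class's rule gives that step's barrier in the conductor-like model of toluene as the one in the gas phase plus 1.0 kcal/mol, plus or minus 0.5 kcal/mol, the span's greatest distance from the median; the margin tells how well the one medium's barrier can stand in for the other's, nothing on the continuum model's accuracy.

Worked through for this step, 14.5 kcal/mol plus 1.0 kcal/mol equals 15.5 kcal/mol; the barrier computed in the conductor-like model of toluene is 15.6 kcal/mol; the gap, 0.1 kcal/mol, lies inside the margin; without the 1.0 kcal/mol of the rule the gap is 1.1 kcal/mol.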